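The ring of atoms in which the bonds change belongs to this step: `OC[C:3](OC[CH3:7])=[O:5]>>OC[C@@:3]1([OH:5])OC[CH2:7]1`. The steps classed with this one are steps that start from one molecule, taken from two public data sets and computed anew; they share one pattern of bonds with it: a carbon-carbon bond forms, a hydrogen-oxygen bond forms, a carbon-hydrogen bond breaks and a carbon-oxygen double bond becomes a single bond. The sorting looks at the changing bonds and at which of them share an atom, at nothing beyond in the molecule; the members hold up to 10 non-hydrogen atoms.

Which atoms make up that ring? At the saddle point the reacting atoms form a ring of four atoms: C3, C7, H7 and O5.

What is the reactant? It is the ethyl ester of hydroxyacetic acid, drawn as one open chain.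

What sits at the reacting atoms? C3 is the carbonyl carbon of the ester group. It bears the double-bonded O5, the ester oxygen and a hydroxymethyl group. C7 is the methyl carbon at the end of the ethyl group, joined through a methylene carbon to the ester oxygen. H7 is one of the hydrogens on C7.

Which bonds change? Two bonds form, C7-C3 and O5-H7. One breaks, C7-H7. C3-O5 drops to a single bond.

What is new in the product? The new bond C7-C3 closes a drawn ring of four atoms: C3, C7, the methylene carbon and the former ester oxygen. C3 now bears a hydroxyl group made of O5 and the former H7, along with the ring oxygen and the hydroxymethyl group, and C7 is a ring methylene.

One level throughout, B3LYP-D3(BJ)/def2-SVP, gas phase, geometries and harmonic frequencies included; in this class one molecule passes through the saddle point; each barrier is taken from the minimum at the reactant end of the path. At absolute zero the vibrations still hold energy, the zero-point energy; its change up to the saddle point corrects the electronic barrier. This step has an electronic barrier of 96.2 kcal/mol; with zero-point energy it stands at 93.0 kcal/mol: a correction of -3.2 kcal/mol. -3.5 kcal/mol is the median correction over 96 of the class's steps, and -4.5 kcal/mol to -2.6 kcal/mol holds four in five of them; the step told here lies inside that range. With only the electronic barrier of a further step in hand: take off 3.5 kcal/mol, keep 1.0 kcal/mol as margin; at least four of five counted steps lay inside. Applied here the rule yields 92.7 kcal/mol, the calculation 93.0 kcal/mol; that leaves 0.3 kcal/mol, which is inside the margin.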